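At the saddle point of `C1C[N+:5]([O-:9])=[CH:6]C1.CC(C)OC[C:4]#[CH:8]>>CC(C)OC[C:4]1=[CH:8][C@@H:6]2CCC[N:5]2[O:9]1`, the ring of reacting atoms has five members, running O9, N5, C6, C8 and C4 and back to O9. As drawn, from left to right, this step is a 1,3-dipolar cycloaddition of a nitrone to an alkyne.

The partner `[O-:9][N+:5]1=[CH:6]CCC1` contributes O9, N5 and C6: N5 bears the positive formal charge, O9 the negative one, and N5 and C6 are joined by a drawn double bond. The partner `[CH:8]#[C:4]COC(C)C` contributes the triple bond between C8 and C4. C8 is the terminal carbon, and C4 carries the side chain with the ether oxygen. Two bonds form: C6-C8 closes at the terminal carbon, and O9-C4 closes at the substituted one. C6-N5 drops to a single bond, and C8-C4 drops to a double bond. The drawn product is `CC(C)OCC1=C[C@@H]2CCCN2O1`.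

The saddle point and the minima on both sides were optimised at B3LYP-D3(BJ)/def2-SVP. The levels PBE0-D3(BJ)/def2-SVP and ωB97X-D/def2-SVP enter as single points on those geometries. How high is the barrier at the geometry's own level? What barrier does each of the single-point levels give, and what reaction energy stands beside it?

Energies are given in electronic energy at B3LYP-D3(BJ)/def2-SVP in the gas phase and a barrier is counted from the separated molecules, unless something else is named. The calculation gives this step a barrier of 6.1 kcal/mol in electronic energy above the separated molecules at B3LYP-D3(BJ)/def2-SVP in the gas phase. The single point named first yields a barrier of 4.8 kcal/mol in electronic energy above the separated molecules at PBE0-D3(BJ)/def2-SVP//B3LYP-D3(BJ)/def2-SVP in the gas phase. The second single point yields a barrier of 8.7 kcal/mol in electronic energy above the separated molecules at ωB97X-D/def2-SVP//B3LYP-D3(BJ)/def2-SVP in the gas phase.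

Now the two sides of the drawn reaction. For the level of the geometry, the computed value is a -51.9 kcal/mol reaction energy in electronic energy between the separate, relaxed molecules of the two sides at B3LYP-D3(BJ)/def2-SVP in the gas phase. The single point named first brings a -58.8 kcal/mol reaction energy in electronic energy between the separate, relaxed molecules of the two sides at PBE0-D3(BJ)/def2-SVP//B3LYP-D3(BJ)/def2-SVP in the gas phase. The second brings a -57.0 kcal/mol reaction energy in electronic energy between the separate, relaxed molecules of the two sides at ωB97X-D/def2-SVP//B3LYP-D3(BJ)/def2-SVP in the gas phase.

What is discussed here concerns this one saddle point and these three levels. How far does each single-point barrier lie from the barrier at the geometry's own level? From B3LYP-D3(BJ)/def2-SVP to PBE0-D3(BJ)/def2-SVP//B3LYP-D3(BJ)/def2-SVP the barrier, counted from the separated molecules, falls by 1.3 kcal/mol; both barriers are in electronic energy in the gas phase. For the second single point, from B3LYP-D3(BJ)/def2-SVP to ωB97X-D/def2-SVP//B3LYP-D3(BJ)/def2-SVP the barrier, counted from the separated molecules, rises by 2.6 kcal/mol; both barriers are in electronic energy in the gas phase. Outside that comparison, ωB97M-V/def2-TZVP, which benchmarks usually find more accurate, gives this step a barrier of 10.9 kcal/mol and a reaction energy of -52.4 kcal/mol on the same geometries.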